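The forecaster had only the drawn structures, the list of bonds that change, and the shape of the saddle point to work from; none of the computed energies, lengths or bond orders were in view. The starting material is `CO[C:6](=[CH2:3])[O:7][CH2:4]/[CH:9]=[CH:8]/c1ccoc1` and the product is `CO[C:6]([CH2:3][C@@H:8](c1ccoc1)[CH:9]=[CH2:4])=[O:7]`. Read off the drawings, the job is plain enough. C3-C8 forms as a new carbon-carbon bond, and O7-C4 breaks. C6-O7 rises to a double bond, giving the carbonyl of the methyl ester. C4-C9 rises to a double bond, giving the vinyl end. C3-C6 drops to a single bond, and C9-C8 drops to a single bond. The reacting atoms form a ring of six atoms at the saddle point, and the shape given is a boat. A methoxy group sits on C6 and a furan ring sits on C8.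

The forecaster reasoned that the methoxy group on C6 would push electron density toward C3. It reasoned that the same group would steady positive character on C6 as the link from O7 to C4 gives way, and that the climb should be eased by this. The forecaster expected an open arrangement as a result, with the breaking bond stretched and the forming bond still long. The furan ring on C8 was thought to spread out whatever radical-like or cationic character gathers on that carbon, which should take something further off the climb. Against this, the forecaster argued that the boat shape would force eclipsing along the two changing bonds and should cost energy. Weighing help and penalty, the forecaster guessed a barrier set by both effects. It expected the forming bond to be the longer of the two. The forecaster judged that the saddle point would lie midway between the two sides, so central was its call.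

Now the geometry. The optimised saddle point has a single imaginary frequency of 358i cm-1, and it shows C3-C8 at 2.61 Å at the transition state. The forecast of 2.35 Å for C3-C8 was 0.26 Å too short. For scale, the finished bond appears as C3-C8 at 1.56 Å at the product end of the path. The other changing bond starts out as O7-C4 at 1.42 Å at the reactant end of the path, and the saddle point has O7-C4 at 1.93 Å at the transition state. On the carbon-oxygen distance, the forecast of 2.05 Å for O7-C4 was 0.12 Å too long, which counts as a hit.

How far has each bond come by that point? A word on definitions: the charges are IAO charges and the bond orders are of Wiberg's kind, in the IAO basis, at B3LYP-D3(BJ)/def2-SVP. The computed structure carries a bond order of 0.20 for C3-C8 at the transition state and a bond order of 0.42 for O7-C4. In terms of progress, C3-C8 stands at 21% of its change in bond order, while O7-C4 stands at 55% of its change in bond order. On average the two forming and breaking bonds stand at 38% of their change in bond order. As to where the saddle point lies along the way, the blind forecast that the transition state would be central does not hold: the saddle point is early.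

That leaves the height of the climb. For the energies, what follows is free energy (low modes after Grimme, 1 atm) at ωB97M-V/def2-TZVP on geometries from B3LYP-D3(BJ)/def2-SVP in the gas phase wherever nothing else is named, with each barrier counted from the reactant at its lowest located minimum. The product side lies at a reaction energy of -32.8 kcal/mol in free energy (low modes after Grimme, 1 atm) between the separate, relaxed molecules of the two sides at ωB97M-V/def2-TZVP//B3LYP-D3(BJ)/def2-SVP in the gas phase. For the boat saddle point the calculation gives a barrier in free energy (low modes after Grimme, 1 atm) above the reactant at its lowest located minimum at ωB97M-V/def2-TZVP//B3LYP-D3(BJ)/def2-SVP in the gas phase that comes to 25.8 kcal/mol. The blind forecast of 28.0 kcal/mol for the barrier in free energy (low modes after Grimme, 1 atm) above the reactant at its lowest located minimum at ωB97M-V/def2-TZVP//B3LYP-D3(BJ)/def2-SVP in the gas phase was 2.2 kcal/mol too high.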